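`C[CH2:9][CH2:7]N.[H]/[N:1]=[N:3]/N`

At the saddle point the reacting atoms N1, N3, H7, C7, C9 and H9 form a ring of six atoms, and every bond that changes lies in that ring. The whole step is `C[CH2:9][CH2:7]N.[H]/[N:1]=[N:3]/N>>C/[CH:9]=[CH:7]/N.N[NH:3][NH2:1]`. The amine `C[CH2:9][CH2:7]N` carries H7 on C7, the carbon that bears the amino group, and H9 on the neighbouring carbon C9, which bears the methyl group. Its partner `[H]/[N:1]=[N:3]/N` has a nitrogen-nitrogen double bond between N1 and N3; N1 holds a hydrogen and N3 holds an amino group. Two hydrogen atoms pass from carbon to nitrogen in the same step. C7-H7 breaks and N3-H7 forms on one side of the ring. C9-H9 breaks and N1-H9 forms on the other side. C7-C9 rises to a double bond, which leaves the enamine `C/C=C/N`. N3-N1 drops to a single bond, which leaves the chain of three nitrogen atoms `NNN`.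

How high is the barrier of this double transfer, and how much does the number move when the level is changed while the structures stay as they were optimised? An energy needs its convention: the level is B3LYP-D3(BJ)/def2-SVP in the gas phase and the energies are given in electronic energy, unless something else is named; a barrier is counted from the separated molecules. For the level of the geometry itself the calculation finds a barrier of 42.4 kcal/mol in electronic energy above the separated molecules at B3LYP-D3(BJ)/def2-SVP in the gas phase. The products are reached with a reaction energy in electronic energy between the separate, relaxed molecules of the two sides at B3LYP-D3(BJ)/def2-SVP in the gas phase that comes to 18.1 kcal/mol.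

The other levels are single points on the same optimised structures of the saddle point and of the minima on both sides. They are taken one functional after another, beginning with the basis set of the geometry. What happens at this saddle point when only the D3(BJ) term is left out? The result is that in electronic energy in the gas phase, the change from B3LYP-D3(BJ)/def2-SVP to B3LYP/def2-SVP//B3LYP-D3(BJ)/def2-SVP raises the barrier, counted from the separated molecules, by 5.8 kcal/mol. The reaction energy is then a reaction energy in electronic energy between the separate, relaxed molecules of the two sides at B3LYP/def2-SVP//B3LYP-D3(BJ)/def2-SVP in the gas phase that comes to 17.8 kcal/mol.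

Next come the two levels with the triple-zeta basis set. For the first of them, in electronic energy in the gas phase, the change from B3LYP-D3(BJ)/def2-SVP to M06-2X/def2-TZVP//B3LYP-D3(BJ)/def2-SVP raises the barrier, counted from the separated molecules, by 10.5 kcal/mol. It is accompanied by a reaction energy in electronic energy between the separate, relaxed molecules of the two sides at M06-2X/def2-TZVP//B3LYP-D3(BJ)/def2-SVP in the gas phase that comes to 15.4 kcal/mol. For the second, in electronic energy in the gas phase, the change from B3LYP-D3(BJ)/def2-SVP to ωB97M-V/def2-TZVP//B3LYP-D3(BJ)/def2-SVP raises the barrier, counted from the separated molecules, by 12.0 kcal/mol. Its single points yield a reaction energy in electronic energy between the separate, relaxed molecules of the two sides at ωB97M-V/def2-TZVP//B3LYP-D3(BJ)/def2-SVP in the gas phase that comes to 16.7 kcal/mol. Set side by side, keeping the structures of the saddle point and of the minima on both sides as B3LYP-D3(BJ)/def2-SVP gave them, the barrier in electronic energy above the separated molecules in the gas phase is 42.4 kcal/mol at B3LYP-D3(BJ)/def2-SVP, 48.2 kcal/mol at B3LYP/def2-SVP, 52.9 kcal/mol at M06-2X/def2-TZVP and 54.4 kcal/mol at ωB97M-V/def2-TZVP.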